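`O=[C:9]=[CH:3]Cl.C1C[CH:1]=[CH:6]O1`

Let us start with the bonds. On path 2 the new bonds are C3-C1 and C9-C6; on path 1 the new bonds are C3-C6 and C9-C1. The partners are the same on both boards: the chloroketene `O=[C:9]=[CH:3]Cl` and the five-membered cyclic enol ether `C1C[CH:1]=[CH:6]O1`. C9 is the carbonyl carbon of the ketene and C3 carries the chlorine. In the ring, C6 is bonded to the oxygen and C1 to a methylene group. Either way a four-membered ring closes onto the five-membered one, and the fork lies in which ketene carbon meets which alkene carbon, and also in whether the chlorine ends up exo or endo. Path 2 puts the carbonyl carbon on the oxygen-bearing carbon and ends at `O=C1[C@H](Cl)[C@H]2CCO[C@@H]12`. Path 1 puts it on the other alkene carbon and ends at `O=C1[C@H]2CCO[C@H]2[C@H]1Cl`.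

What do we want to know? Which of the two new bonds has come further at each saddle point? How far along does each saddle point lie? How high is each barrier from the common zero?

We take the geometry of path 2 to begin with. The optimised saddle point has 2.58 Å for C3-C1 and 1.73 Å for C9-C6 at the transition state of path 2. Distances alone give us no measure of progress, and for that we need a convention: by bond order is meant the Wiberg bond order in the IAO basis, at B3LYP-D3(BJ)/def2-SVP. On that measure, at the transition state of path 2, C3-C1 is less advanced than C9-C6. We also find that on average the two forming bonds stand at 47% of their change in bond order at the transition state of path 2, and the transition state of path 2 is central.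

Now the other orientation. Its saddle point shows 2.83 Å for C3-C6 and 1.92 Å for C9-C1 at the transition state of path 1. As for the sequence, at the transition state of path 1, C9-C1 is further along than C3-C6. Here on average the two forming bonds stand at 28% of their change in bond order at the transition state of path 1, and the transition state of path 1 is early. On both boards, then, we have asked about the bond to the carbonyl carbon and the bond to the chlorine-bearing carbon, and each path has given its own reply.

How evenly do the bond changes share the work at each saddle point? Side by side, the synchronicity at the transition state of path 2, 0.59, is larger than that at the transition state of path 1, 0.29.

Now we need energies, and a convention for them: what follows is electronic energy at ωB97M-V/def2-TZVP on geometries from B3LYP-D3(BJ)/def2-SVP in the gas phase wherever nothing else is named, with each barrier counted from the separated molecules. From the common zero of the two separated partners, the calculation finds that going from path 2 to path 1 lowers the barrier in electronic energy above the separated molecules at ωB97M-V/def2-TZVP//B3LYP-D3(BJ)/def2-SVP in the gas phase by 16.9 kcal/mol, from 22.1 kcal/mol to 5.2 kcal/mol. On these numbers, path 1 is favoured over path 2, of the paths computed.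

We can look at the product side as well. For the two fused bicyclic ketones, the reaction energy in electronic energy between the separate, relaxed molecules of the two sides at ωB97M-V/def2-TZVP//B3LYP-D3(BJ)/def2-SVP in the gas phase on path 1, -34.5 kcal/mol, is lower than that on path 2, -31.0 kcal/mol.

One question is left on the whiteboard. Does the progress of the forming bonds at the transition state go along with the barrier here?

In this pair the lower barrier in electronic energy above the separated molecules at ωB97M-V/def2-TZVP//B3LYP-D3(BJ)/def2-SVP in the gas phase goes with the smaller mean share of their change in bond order that the two forming bonds have made at the transition state.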